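On the left of `C/[N+:1]([CH2-:7])=[CH:5]\C#N.C1CC1[CH:3]=[CH2:4]>>C[N:1]1[CH2:7][C@H:3](C2CC2)[CH2:4][C@@H:5]1C#N`, a cyano group sits on C5, a methyl group on N1 and a cyclopropyl group on C3. As drawn, from left to right, this step is a 1,3-dipolar cycloaddition of an azomethine ylide to an alkene.

The ylide, `[CH2-:7]/[N+:1](C)=[CH:5]/C#N`, is overall neutral and carries two formal charges: the positive one stands on N1, which has a double bond to C5, and the negative one on C7, a methylene end bonded to N1. Besides the cyano group, C5 carries one hydrogen. The alkene, `[CH2:4]=[CH:3]C1CC1`, has a double bond between C3 and C4; C3 carries one hydrogen besides the cyclopropyl group, and C4 is a terminal methylene. The product, `C[N:1]1[CH2:7][C@H:3](C2CC2)[CH2:4][C@@H:5]1C#N`, has no formal charges, and its five-membered ring runs through N1, C7, C3, C4 and C5. Two bonds are new on the product side. C5-C4 forms between the cyano-bearing carbon and the methylene end of the alkene, and C7-C3 forms between the methylene end of the ylide and the cyclopropyl-bearing carbon. No link between two atoms is gone altogether. C4-C3 drops to a single bond, and the carbon-nitrogen double bond of the ylide is a single bond in the product. C3 and C5 are drawn as stereocentres, each with a specified configuration.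

The geometries come from B3LYP-D3(BJ)/def2-SVP and stay the same at both levels; reaction energies are differences between the separate, relaxed molecules of the two sides; the comparison is of electronic energies in the gas phase. This step's reaction energy is -49.3 kcal/mol at B3LYP/def2-SVP and -57.1 kcal/mol at B3LYP-D3(BJ)/def2-SVP; that is a shift of -7.8 kcal/mol. Within the class, over 449 counted steps, the shift has its median at -8.0 kcal/mol; -9.3 kcal/mol to -6.5 kcal/mol holds eight of ten; this step is among those counted and lies inside that span. For a further step in this class, the reaction energy at B3LYP-D3(BJ)/def2-SVP is estimated as the one at B3LYP/def2-SVP less 8.0 kcal/mol, usually to within 1.5 kcal/mol, that span's farthest reach from its median; the margin is on the shift between the two levels alone, not on how accurate either level is. Applied to this step, the rule turns -49.3 kcal/mol into -57.3 kcal/mol (less 8.0 kcal/mol), against -57.1 kcal/mol at B3LYP-D3(BJ)/def2-SVP, a gap of 0.2 kcal/mol, inside the margin.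

How often such an estimate holds was counted on some computed cases of the class; for further cases it may hold less often.

This step's reaction energy is better taken from ωB97M-V/def2-TZVP, which on the same geometries gives -64.9 kcal/mol.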